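Can you walk me through this step, starting from the structures: `c1ccc([N-:9][N+:5]#[CH:3])cc1.c1coc(C[C:7]#[CH:1])n1>>c1ccc(-[n:9]2[n:5][cH:3][cH:1][c:7]2Cc2ncco2)cc1`?

Gladly, and we start with what the drawing itself tells us. In the left-hand partner, N9 carries a phenyl ring and a formal negative charge. It is bonded to N5, which carries a formal positive charge, and N5 is bonded in turn to C3, a carbon with one hydrogen on it. C3, N5 and N9 are a chain of three atoms, with the phenyl ring at the nitrogen end. In the other partner, C1 is the alkyne carbon with a hydrogen on it, and C7 is its neighbour across the triple bond. C7 bears a methylene group, and that group links it to a carbon of a five-membered ring holding one oxygen and one nitrogen; this ring carbon stands between the oxygen and the nitrogen.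

As drawn, from left to right, this step is a 1,3-dipolar cycloaddition of a nitrile imine to an alkyne.

Now compare the two sides of the arrow. Two bonds form: C3-C1 joins the carbon end of the chain to the alkyne carbon with the hydrogen, and N9-C7 joins the nitrogen bearing the phenyl ring to the alkyne carbon bearing the methylene group. In the product, N9, N5, C3, C1 and C7 stand in one ring, with the phenyl ring still on N9 and the methylene group still on C7.

What the drawing leaves open is how the path runs, and we follow it from the reactant end. A note on the numbers comes in here. What follows is electronic energy at B3LYP-D3(BJ)/def2-SVP in the gas phase, with each barrier counted from the complex of the two partners, wherever nothing else is named. By bond order is meant the Wiberg bond order in the IAO basis.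

Watch C3-C1 and N9-C7 here: the point at 1% of the stretch of the path in which the bonds change has an electronic energy at B3LYP-D3(BJ)/def2-SVP in the gas phase of 6.7 kcal/mol above the complex of the two partners, with 2.53 Å for C3-C1 (bond order 0.09), 2.75 Å for N9-C7 (0.06).

Where does the transition state lie on this stretch? The transition state lies at 16% of the stretch of the path in which the bonds change.

How high does it stand? The calculation gives a 9.5 kcal/mol barrier in electronic energy above the complex of the two partners at B3LYP-D3(BJ)/def2-SVP in the gas phase. Beside it stands a 12.1 kcal/mol barrier in electronic energy above the complex of the two partners at ωB97M-V/def2-TZVP//B3LYP-D3(BJ)/def2-SVP in the gas phase.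

How far have the bond changes come there? Judged by how far the bond changes have come at the transition state, 15% on average (under 40% early, over 60% late), the transition state is early; the per cent of the stretch says where it lies on the way, which is another measure.

Do C3-C1 and N9-C7 change together, or one after the other? Along the path N9-C7 lags behind C3-C1. C3-C1 is half changed at 35% of the stretch of the path in which the bonds change, and N9-C7 is half changed at 59% of that stretch. The path has a single stage.

Look again at the two new bonds, C3-C1 and N9-C7: the point at 50% of the stretch of the path in which the bonds change has an electronic energy at B3LYP-D3(BJ)/def2-SVP in the gas phase of 19.6 kcal/mol below the complex of the two partners, with 1.58 Å for C3-C1 (bond order 0.97), 2.34 Å for N9-C7 (0.50).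

Note carefully that the point at 50% of that stretch is not the path's end: its energy stands 82.0 kcal/mol above the minimum at the product end of the path. The calculation closes with a reaction energy of -101.6 kcal/mol in electronic energy between the minima at the two ends of the path at B3LYP-D3(BJ)/def2-SVP in the gas phase.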